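Let us put the drawing on the board: `CS(=O)(=O)[C:4]([CH:5]=[CH2:2])=[CH2:8].Fc1cc(F)cc([CH:3]=[O:1])c1>>CS(=O)(=O)[C:4]1=[CH:5][CH2:2][O:1][C@H:3](c2cc(F)cc(F)c2)[CH2:8]1`. The diene `[CH2:2]=[CH:5][C:4](=[CH2:8])S(C)(=O)=O` carries a methylsulfonyl group on C4, and C4 is bonded to C8, one methylene end, and to C5, which leads on to the other methylene end, C2. Facing it stands the aldehyde `[O:1]=[CH:3]c1cc(F)cc(F)c1`, with a 3,5-difluorophenyl group on the carbonyl carbon C3 and with O1 as the carbonyl oxygen. As drawn, C8-C3 forms and C2-O1 forms, so a ring of six atoms closes. Along the way C4-C5 rises to a double bond, C8-C4 drops to a single bond, C5-C2 drops to a single bond and C3-O1 drops to a single bond.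

Now the one change. The second aldehyde, `[O:1]=[CH:3]c1ccccc1Cl`, has a 2-chlorophenyl group on C3. The varied group therefore sits directly on an atom that gains a bond. The chlorine stands ortho to the carbonyl, and the two fluorines stand meta to it.

The forecaster reasoned that the two fluorines would draw electrons from the carbonyl carbon and make it a better acceptor. It expected the chlorine to withdraw less and to twist the aryl ring out of conjugation, though it was probably mistaken about the twist, as this aldehyde can stay planar with its oxygen turned away from the chlorine. It also expected a penalty from the chlorine's place beside the carbonyl. The forecaster reasoned that neither substituent would be in direct conjugation with the carbonyl, but it was mistaken about the chlorine, whose ortho position is conjugated with the carbonyl through the ring. It concluded that the 3,5-difluorophenyl member would have the lower barrier, by a gap of its own estimate.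

Unless something else is named, an energy here is an electronic energy at ωB97M-V/def2-TZVP on geometries from B3LYP-D3(BJ)/def2-SVP in the gas phase and a barrier is counted from the separated molecules. On the direction of the effect, the blind forecast that the 3,5-difluorophenyl member would have the lower barrier does not hold: the barrier in electronic energy above the separated molecules at ωB97M-V/def2-TZVP//B3LYP-D3(BJ)/def2-SVP in the gas phase for the 2-chlorophenyl member, 23.9 kcal/mol, is lower than that for the 3,5-difluorophenyl member, 25.1 kcal/mol. The blind forecast of 1.2 kcal/mol for the gap by which the 3,5-difluorophenyl member would lie below the other, both barriers taken in electronic energy above the separated molecules at ωB97M-V/def2-TZVP//B3LYP-D3(BJ)/def2-SVP in the gas phase, came out 2.4 kcal/mol too large. Side by side, the barrier in electronic energy above the separated molecules at ωB97M-V/def2-TZVP//B3LYP-D3(BJ)/def2-SVP in the gas phase of the 3,5-difluorophenyl member lies 1.2 kcal/mol above that of the 2-chlorophenyl member.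

We turn to the transition states, with the varied group on C3 in mind. The bonds to ask about are C8-C3, at that very atom, and then C2-O1. By bond order is meant the Wiberg bond order in the IAO basis, at B3LYP-D3(BJ)/def2-SVP. In each member the reacting atoms form a ring of six atoms at the transition state, and the shape is exo. At the transition state of the 3,5-difluorophenyl member, C2-O1 and C8-C3 are about equally far along, and C2-O1 and C8-C3 are about equally far along at the transition state of the 2-chlorophenyl member. Setting the two members against each other, the two members are about the same in the C8-C3 distance, the C2-O1 distance, the mean share of their change in bond order that the two forming bonds have made and the synchronicity, all at the transition state. For the place of the saddle point on the path, the transition state is central in both members.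

The path ends at the two ring products, `CS(=O)(=O)C1=CCO[C@H](c2cc(F)cc(F)c2)C1` and `CS(=O)(=O)C1=CCO[C@@H](c2ccccc2Cl)C1`, and the reaction energy in electronic energy between the separate, relaxed molecules of the two sides at ωB97M-V/def2-TZVP//B3LYP-D3(BJ)/def2-SVP in the gas phase for the 2-chlorophenyl member, -30.3 kcal/mol, and that for the 3,5-difluorophenyl member, -29.4 kcal/mol, are about the same. To close, we set the two barriers side by side once again, and the barrier in electronic energy above the separated molecules at B3LYP-D3(BJ)/def2-SVP in the gas phase for the 3,5-difluorophenyl member, 20.0 kcal/mol, is higher than that for the 2-chlorophenyl member, 18.0 kcal/mol.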